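The vinyl member: `C=C/[CH:3]=[N+:6](/C)[O-:1].[CH:7]#[CH:4]>>C=C[C@@H:3]1[N:6](C)[O:1][CH:4]=[CH:7]1`. The methyl member: `C/[CH:3]=[N+:6](/C)[O-:1].[CH:7]#[CH:4]>>C[C@@H:3]1[N:6](C)[O:1][CH:4]=[CH:7]1`. Taken from left to right as drawn, the one reaction is a 1,3-dipolar cycloaddition of a nitrone to an alkyne and so is the other.

Both members share the same reacting atoms and the same alkyne. On the left-hand side of each stand two molecules: a nitrone, with a double bond C3-N6, a positive formal charge on N6 and a negative one on O1, and acetylene, with its triple bond C7-C4. On the right-hand side of each stands one molecule, a neutral five-membered ring of O1, C4, C7, C3 and N6. That ring has two bonds that the left-hand side lacks: C3-C7 forms and O1-C4 forms. C3-N6 drops to a single bond, and C7-C4 drops to a double bond. The one changed group is the substituent on C3: a vinyl group in the vinyl member, a methyl group in the methyl member. On each side it sits on C3 itself, an atom whose bonds change, and on the right-hand side that atom is a ring carbon carrying the new bond to C7.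

Only the kind of energy changes; level and medium stay B3LYP-D3(BJ)/def2-SVP and the gas phase; a reaction energy is, for both members, the difference between the separate, relaxed molecules of the two sides, left-hand side subtracted from right-hand side; lower means more negative or less positive, and a lower member is named only where the two differ by more than 1.0 kcal/mol; structures are not part of the comparison: reactants and products are those of B3LYP-D3(BJ)/def2-SVP, and so are the harmonic frequencies; in the free energies the temperature is 298.15 K and each molecule is an ideal gas at 1 atm; where two molecules become one, the free motion of two is traded for vibration in one, and the entropy so lost puts the reaction energy in free energy above the electronic one. The vinyl member's reaction energy in electronic energy amounts to -43.7 kcal/mol, the methyl member's to -49.4 kcal/mol; the difference comes to 5.7 kcal/mol, and the lower value belongs to the methyl member. For the reaction energy in free energy the calculation returns -29.0 kcal/mol for the vinyl member and -33.7 kcal/mol for the methyl member: a difference of 4.7 kcal/mol, and the methyl member lies lower. Run the methyl member's reaction forwards and the vinyl member's backwards, on paper: the energy of that exchange is the methyl member's reaction energy less the vinyl member's. Between electronic energy and free energy the shifts in reaction energy are +14.7 kcal/mol for the vinyl member, +15.7 kcal/mol for the methyl member; the difference was -5.7 kcal/mol and becomes -4.7 kcal/mol: a change of 1.0 kcal/mol. For 299 pairs from 305 reactions of the class, the median sizes are 16.8 kcal/mol for the shift of a reaction energy and 0.5 kcal/mol for the change of a difference; in eight pairs out of ten the change stays at 1.1 kcal/mol or less; 191 pairs can be ranked in electronic energy, and in free energy the ranking is unchanged in 175, reversed in none and lost, as too close, in 16; that count includes this pair. In the case of one more pair from this class, estimate the difference in free energy by the one in electronic energy; eight times out of ten the two lie within 1.1 kcal/mol; the lower member stays the lower in 175 of 191 pairs that can be ranked; one reaction energy alone shifts by 16.8 kcal/mol in the median, at least double the 0.5 kcal/mol of a difference; what is measured is the change of the kind of energy, not the error of the harmonic treatment. This pair's own difference changes by 1.0 kcal/mol between the two settings, within the rule's 1.1 kcal/mol; the ranking is the same both times: the methyl member lies lower in electronic energy and in free energy.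

How often such an estimate holds was counted on some computed cases of the class; for further cases it may hold less often.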